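`Fc1cccc([N:7]=[N+:8]=[N-:3])c1.C/[CH:9]=[CH:2]\OC(F)(F)F`

The one place that changes in this series is the group on N7 of the azide, and six groups are tried there: 3-fluorophenyl, 4-(trifluoromethyl)phenyl, 4-cyanophenyl, 4-fluorophenyl, 4-methylphenyl and 4-chlorophenyl. The other reactant stays put in every case, an alkene with a methyl group on one carbon and a trifluoromethoxy group on the other, `C/C=C\OC(F)(F)F`. What I want from the calculation is plain: does swapping that aryl group change how hard this cycloaddition is, and if anything moves with it, what?

Take the 3-fluorophenyl member as the one to draw: `Fc1cccc([N:7]=[N+:8]=[N-:3])c1.C/[CH:9]=[CH:2]\OC(F)(F)F>>C[C@@H:9]1[N:3]=[N:8][N:7](c2cccc(F)c2)[C@@H:2]1OC(F)(F)F`. Two bonds form. N7, the nitrogen that carries the aryl ring, bonds to C2, the alkene carbon with the oxygen on it. N3, the end nitrogen of the azide, bonds to C9, the alkene carbon with the methyl group. N8 sits between them in the azide chain and picks up no new partner. At the transition state the reacting atoms form a ring of five atoms: N7, N8, N3, C9 and C2. The product, `C[C@@H:9]1[N:3]=[N:8][N:7](c2cccc(F)c2)[C@@H:2]1OC(F)(F)F`, has that ring closed, with three nitrogens in a row and two carbons. C2-C9 drops to a single bond, and N7-N8 drops to a single bond as well. Nothing leaves; the atoms of both reactants all end up in the one product.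

All six members share that much, and the same four atoms make the new bonds. What differs lies outside the new ring, on the aryl ring attached to N7. The azide of the 4-cyanophenyl member, `N#Cc1ccc([N:7]=[N+:8]=[N-:3])cc1`, and that of the 4-methylphenyl member, `Cc1ccc([N:7]=[N+:8]=[N-:3])cc1`, show the layout: the substituent stands on the ring carbon straight across from the carbon bonded to N7. The 4-(trifluoromethyl)phenyl, 4-fluorophenyl and 4-chlorophenyl members have theirs at that same place. The 3-fluorophenyl member is the one with a different position: in `[N-:3]=[N+:8]=[N:7]c1cccc(F)c1` its fluorine stands on the carbon next but one to the carbon bonded to N7. A second way to sort them is by the atom that ties the substituent to the ring. Carbon does it in the trifluoromethyl, cyano and methyl groups, and a halogen does it in the 3-fluorophenyl, 4-fluorophenyl and 4-chlorophenyl members.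

With the structures sorted, the questions are these. How high is the barrier for each member? Does the 3-fluorophenyl member stand apart from the other five? Does the reaction energy shift from member to member? Where do the two new bonds stand at the transition state, and does any charge on the reacting atoms move when the group changes?

One note ahead of the energies: unless something else is named, an energy here is an electronic energy at ωB97M-V/def2-TZVP on geometries from B3LYP-D3(BJ)/def2-SVP in the gas phase and a barrier is counted from the separated molecules.

Now the climb itself. In rising order of the barrier in electronic energy above the separated molecules at ωB97M-V/def2-TZVP//B3LYP-D3(BJ)/def2-SVP in the gas phase: the 4-fluorophenyl member, 20.8 kcal/mol, and the 4-chlorophenyl member, 20.9 kcal/mol, and the 4-methylphenyl member, 20.9 kcal/mol, and the 4-cyanophenyl member, 21.0 kcal/mol, and the 3-fluorophenyl member, 21.1 kcal/mol, and the 4-(trifluoromethyl)phenyl member, 21.1 kcal/mol, about the same. The six barriers span a range of 0.3 kcal/mol between the lowest and the highest value of the barrier in electronic energy above the separated molecules at ωB97M-V/def2-TZVP//B3LYP-D3(BJ)/def2-SVP in the gas phase in the series. The geometry calculation carries an electronic energy of its own, and there the members cover a range of 0.4 kcal/mol between the lowest and the highest value of the barrier in electronic energy above the separated molecules at B3LYP-D3(BJ)/def2-SVP in the gas phase in the series.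

What about the whole reaction, from the two reactants to the closed ring? In rising order of the reaction energy in electronic energy between the separate, relaxed molecules of the two sides at ωB97M-V/def2-TZVP//B3LYP-D3(BJ)/def2-SVP in the gas phase: the 4-(trifluoromethyl)phenyl member, -33.5 kcal/mol, and the 4-cyanophenyl member, -33.5 kcal/mol, and the 3-fluorophenyl member, -33.3 kcal/mol, and the 4-chlorophenyl member, -33.3 kcal/mol, and the 4-fluorophenyl member, -33.1 kcal/mol, and the 4-methylphenyl member, -33.1 kcal/mol, about the same.

Now to the transition state. The bond orders are of Wiberg's kind, in the IAO basis and the charges are IAO charges, at B3LYP-D3(BJ)/def2-SVP. How far along is the reaction at that point? The transition state is early in all six members.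

What are the distances of the two bonds on their way, member by member? N3-C9 at the transition state of the 4-methylphenyl member, 2.07 Å, is shorter than N7-C2, 2.18 Å. N7-C2 at the transition state of the 4-cyanophenyl member, 2.20 Å, is longer than N3-C9, 2.05 Å. Two other members show N7-C2 at 2.19 Å and N3-C9 at 2.06 Å at the transition state of the 3-fluorophenyl member and N7-C2 at 2.19 Å and N3-C9 at 2.06 Å at the transition state of the 4-(trifluoromethyl)phenyl member. The remaining pair shows N7-C2 at 2.19 Å and N3-C9 at 2.07 Å at the transition state of the 4-fluorophenyl member and N7-C2 at 2.19 Å and N3-C9 at 2.07 Å at the transition state of the 4-chlorophenyl member.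

Finally I check charge, one atom at a time, with the members side by side. Take N3, the end nitrogen that bonds to C9. The optimised structures have N3 with a charge of -0.16 e at the transition state of the 4-methylphenyl member, N3 with a charge of -0.16 e at the transition state of the 4-fluorophenyl member and N3 with a charge of -0.15 e at the transition state of the 4-chlorophenyl member. Three others have N3 with a charge of -0.15 e at the transition state of the 3-fluorophenyl member, N3 with a charge of -0.15 e at the transition state of the 4-(trifluoromethyl)phenyl member and N3 with a charge of -0.14 e at the transition state of the 4-cyanophenyl member. Then comes C2, the carbon with the oxygen on it. Here the structures give C2 with a charge of 0.07 e and C2 with a charge of 0.07 e at the transition state of the 4-(trifluoromethyl)phenyl member. Two other members show C2 with a charge of 0.06 e at the transition state of the 4-fluorophenyl member and C2 with a charge of 0.06 e at the transition state of the 4-chlorophenyl member. The remaining pair shows C2 with a charge of 0.06 e at the transition state of the 3-fluorophenyl member and C2 with a charge of 0.06 e at the transition state of the 4-methylphenyl member.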